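`C/[CH:7]=[CH:9]/[N:4](C)[C:1](=O)O`

I start with the drawing. N4 carries a methyl group, the carbon C9 and the carbon C1. C1 is the acid carbon: it holds a carbonyl oxygen and a hydroxyl group. C9 sits next to N4 and carries one hydrogen. C9 is double-bonded to C7. C7 carries one hydrogen and a methyl group. That is the whole reactant. Now the reaction as drawn: `C/[CH:7]=[CH:9]/[N:4](C)[C:1](=O)O>>C[CH:7]([C:1](=O)O)/[CH:9]=[N:4]/C`.

I compare the two sides atom by atom. On the right, C1 sits on C7, with its two oxygens still in place. N4 keeps its methyl group and no longer holds C1. The methyl group on C7 stays where it is, and C9 keeps its hydrogen. So the acid group has moved from nitrogen to carbon, across C9. I write that down as bonds. C1-C7 forms. N4-C1 breaks. N4-C9 rises to a double bond. C9-C7 drops to a single bond. Four bonds change, among the four atoms C1, C7, C9 and N4. No hydrogen moves. I commit to this reading. At the transition state the reacting atoms form a ring of four atoms.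

Now I need numbers, and I settle the terms. One convention comes in here: what follows is electronic energy at B3LYP-D3(BJ)/def2-SVP in the gas phase wherever nothing else is named, with each barrier counted from the minimum at the reactant end of the path. For the bonds, bond orders are Wiberg bond orders in the IAO basis.

I keep my eye on two bonds, C1-C7 and N4-C1. 25% into the stretch of the path in which the bonds change, the electronic energy at B3LYP-D3(BJ)/def2-SVP in the gas phase stands at 26.3 kcal/mol above the minimum at the reactant end of the path; C1-C7 is 2.56 Å long (bond order 0.03), N4-C1 is 1.41 Å long (1.00).

I move on up the path. Where does the transition state lie? The transition state lies at 60% of the stretch of the path in which the bonds change. Judged by how far the bond changes have come, the transition state is central. The path runs in one stage.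

How high is that saddle point? The computed climb comes out as a barrier of 58.8 kcal/mol in electronic energy above the minimum at the reactant end of the path at B3LYP-D3(BJ)/def2-SVP in the gas phase. Beside it stands a barrier of 56.8 kcal/mol in electronic energy above the minimum at the reactant end of the path at ωB97M-V/def2-TZVP//B3LYP-D3(BJ)/def2-SVP in the gas phase.

How long are C1-C7 and N4-C1 at the top? 60% into the stretch of the path in which the bonds change, the electronic energy at B3LYP-D3(BJ)/def2-SVP in the gas phase stands at 58.8 kcal/mol above the minimum at the reactant end of the path; C1-C7 is 1.96 Å long (bond order 0.48), N4-C1 is 1.54 Å long (0.78).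

I pass the top and stay with C1 and its two neighbours, C7 and N4. 100% into that stretch the energy stands at 27.8 kcal/mol; C1-C7 is 1.56 Å long (bond order 0.91), N4-C1 is 2.18 Å long (0.09). The point at 100% of that stretch is not the path's end: its energy stands 21.1 kcal/mol above the minimum at the product end of the path. The calculation gives a reaction energy of 6.7 kcal/mol in electronic energy between the minima at the two ends of the path at B3LYP-D3(BJ)/def2-SVP in the gas phase.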